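`C/[N+:3]([CH2-:9])=[CH:1]/[C:2](C)=O.OC[C:7]#[CH:4]>>C[N:3]1[CH2:9][C:7](CO)=[CH:4][C@H:1]1[C:2](C)=O`

`C/[N+:3]([CH2-:9])=[CH:1]/[C:2](C)=O.c1ccc([C:7]#[CH:4])nc1>>C[N:3]1[CH2:9][C:7](c2ccccn2)=[CH:4][C@@H:1]1[C:2](C)=O`

One class holds both reactions shown: taken from left to right as drawn, either one is a 1,3-dipolar cycloaddition of an azomethine ylide to an alkyne.

Single change first: the hydroxymethyl member has a hydroxymethyl group on C7, and the 2-pyridyl member has a 2-pyridyl group there, joined through the pyridine carbon next to the ring nitrogen. Left-hand side of each member: two molecules. One is the azomethine ylide, shared by both members: N3 carries a methyl group, a positive charge and the methylene end C9, which has the negative charge, and N3 is double-bonded to C1, which holds the acetyl group through C2. The other is the terminal alkyne with its triple bond C4-C7. Right-hand side of each member: one molecule, a five-membered ring holding one nitrogen. Two bonds form, for both members: C1-C4 and C9-C7. No bond is gone outright. C4-C7, triple on the left, is a double bond on the right. The carbon-nitrogen double bond of the ylide is a single bond on the right, and both formal charges are gone. On both sides the changed group sits directly on C7, an atom whose bonds change: an end of the triple bond on the left, and on the right a ring carbon with the new bond to C9 and the double bond to C4. The oxygen of the hydroxymethyl group stands one carbon away from C7.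

Either member's reaction energy is a difference between the separate, relaxed molecules of the two sides: right-hand side less left-hand side; lower means more negative or less positive, and a lower member is named only where the two differ by more than 1.0 kcal/mol; structures are not part of the comparison: reactants and products are those optimised at B3LYP-D3(BJ)/def2-SVP for both levels; neither the kind of energy nor the medium changes: each number is an electronic reaction energy in the gas phase.

The hydroxymethyl member has a reaction energy of -70.3 kcal/mol at B3LYP-D3(BJ)/def2-SVP, the 2-pyridyl member one of -72.6 kcal/mol: a difference of 2.3 kcal/mol, and the 2-pyridyl member lies lower.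

At B3LYP-D3(BJ)/def2-TZVP, -62.7 kcal/mol is computed as the reaction energy of the hydroxymethyl member, -64.8 kcal/mol as that of the 2-pyridyl member; the difference comes to 2.1 kcal/mol, and the lower value belongs to the 2-pyridyl member.

Run the 2-pyridyl member's reaction forwards and the hydroxymethyl member's backwards, on paper: the energy of that exchange is the 2-pyridyl member's reaction energy less the hydroxymethyl member's.

The step from B3LYP-D3(BJ)/def2-SVP to B3LYP-D3(BJ)/def2-TZVP changes the reaction energy of the hydroxymethyl member by +7.6 kcal/mol and that of the 2-pyridyl member by +7.8 kcal/mol; the difference between the two changes by 0.2 kcal/mol, from -2.3 kcal/mol to -2.1 kcal/mol.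

For this class the count runs over 545 pairs, which draw on 374 reactions: by size, reaction energies shift by 7.3 kcal/mol in the median and differences change by 0.5 kcal/mol; eight in ten differences change by no more than 0.9 kcal/mol; a lower member can be named at B3LYP-D3(BJ)/def2-SVP in 468 pairs: at B3LYP-D3(BJ)/def2-TZVP the same member is lower in 448, the other in none, and the call is too close in 20; that count includes this pair.

Given a further pair from this class, carry the difference at B3LYP-D3(BJ)/def2-SVP over unchanged; eight times out of ten the difference at B3LYP-D3(BJ)/def2-TZVP lies within 0.9 kcal/mol of that; the ranking is kept in 448 of 468 ranked pairs; one reaction energy alone shifts by 7.3 kcal/mol in the median, at least double the 0.5 kcal/mol of a difference; the 0.9 kcal/mol reflects how the differences scatter, not how accurate either level is.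

The rule, applied to this pair, misses by 0.2 kcal/mol, within the 0.9 kcal/mol allowed; and the 2-pyridyl member keeps the lower reaction energy from B3LYP-D3(BJ)/def2-SVP to B3LYP-D3(BJ)/def2-TZVP.

How often such an estimate holds was counted on some computed cases of the class; for further cases it may hold less often.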